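The bonds to be made and broken stand in the drawn reaction `O=[C:7]([N:3]=[N+:9]=[N-:8])[CH2:5]CC(F)(F)F>>[N:8]#[N:9].O=[C:7]=[N:3][CH2:5]CC(F)(F)F`: C5-N3 forms, C5-C7 breaks and N3-N9 breaks. The step drawn here, read from left to right, is a Curtius rearrangement. On the left stands a single molecule, the acyl azide `[N-:8]=[N+:9]=[N:3][C:7](=O)[CH2:5]CC(F)(F)F`. Its carbonyl carbon C7 holds a double bond to oxygen and two single bonds, one to the azide nitrogen N3 and one to the methylene carbon C5. The azide runs as a chain from N3 through N9 to N8, with a formal positive charge on N9 and a formal negative charge on N8. C5 carries two hydrogens and a second methylene group, and that second methylene group bears the trifluoromethyl group. On the right stand two molecules. One is dinitrogen, `[N:8]#[N:9]`, made of N8 and N9, with no formal charge on either atom. The other is the isocyanate `O=[C:7]=[N:3][CH2:5]CC(F)(F)F`, a chain in which N3 is bonded to C5 and C7 stands at the end, bonded to oxygen and N3 alone. C7-N3 rises to a double bond, and N9-N8, drawn double in the azide, is triple in dinitrogen. The geometries come from B3LYP-D3(BJ)/def2-SVP and stay the same at both levels; a reaction energy is the difference between the separate, relaxed molecules of the two sides; the comparison is of electronic energies in the gas phase. From B3LYP-D3(BJ)/def2-SVP to B3LYP-D3(BJ)/def2-TZVP this step's reaction energy goes from -42.4 kcal/mol to -46.4 kcal/mol; that is a shift of -4.0 kcal/mol. For this class (224 counted steps), the median shift is -4.8 kcal/mol, with eight of ten between -5.4 kcal/mol and -4.5 kcal/mol; this step is among those counted and lies over that span. On a further step of the class, the class's rule gives that step's reaction energy at B3LYP-D3(BJ)/def2-TZVP as the one at B3LYP-D3(BJ)/def2-SVP less 4.8 kcal/mol, give or take 0.6 kcal/mol, that span's farthest reach from its median; such a margin covers the move from one level to the other and says nothing of the error left at the second. Applied to this step, the rule turns -42.4 kcal/mol into -47.2 kcal/mol (less 4.8 kcal/mol); at B3LYP-D3(BJ)/def2-TZVP the calculation gives -46.4 kcal/mol, 0.8 kcal/mol away, outside the margin.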